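Let us begin with the two reacting atoms as the board shows them, in `C[N:6](C)C.C=CC[CH2:8][F:3]>>C=CC[CH2:8][N+:6](C)(C)C.[F-:3]`. N6 carries three methyl groups and nothing else. C8 is a methylene carbon that carries F3. The next carbon along the chain is another methylene, and the carbon-carbon double bond stands one atom beyond that. Both partners are neutral as drawn. On the right, N6 bears four carbons and a formal positive charge, and F3 stands alone as an anion. Reading the two sides against each other, N6-C8 forms and C8-F3 breaks. The carbon-carbon double bond appears unchanged on both sides.

The step drawn here, read from left to right, is a Menshutkin reaction (an amine with an alkyl halide).

Now we want a height for this step, and one saddle point can carry several correct barriers. From which starting point do we count? What happens when we evaluate the same geometries with other methods? And where does the path end?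

We fix our convention: barriers are counted from the separated molecules; unless something else is named they are given in electronic energy, in a conductor-like polarizable continuum model of acetonitrile, at ωB97M-V/def2-TZVP//B3LYP-D3(BJ)/ma-def2-SVP (with p functions on hydrogen); the geometries were optimised in that medium too. On that footing, the calculation gives a barrier in electronic energy above the separated molecules at ωB97M-V/def2-TZVP//B3LYP-D3(BJ)/ma-def2-SVP (with p functions on hydrogen) in a conductor-like polarizable continuum model of acetonitrile that comes to 24.4 kcal/mol.

Now we move the zero. The two partners also form a complex, and that minimum lies at the reactant end of the path. For that count, we write down a barrier in electronic energy above the complex of the two partners at ωB97M-V/def2-TZVP//B3LYP-D3(BJ)/ma-def2-SVP (with p functions on hydrogen) in a conductor-like polarizable continuum model of acetonitrile that comes to 26.6 kcal/mol. We can ask the same question at the level of the geometries themselves. Counted from the complex of the two partners the barrier in electronic energy at B3LYP-D3(BJ)/ma-def2-SVP (with p functions on hydrogen) in a conductor-like polarizable continuum model of acetonitrile is 2.5 kcal/mol higher than counted from the separated molecules. One caution: in a basis of this size each partner borrows the other's basis functions once the two are close, which lowers the complex and the transition state by a few kcal/mol against the separated molecules (basis-set superposition).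

Next we leave the zero alone and change the method, while the structures stay where they are. With the saddle point and the minima on both sides kept as optimised at B3LYP-D3(BJ)/ma-def2-SVP (with p functions on hydrogen), the barrier in electronic energy above the separated molecules in a conductor-like polarizable continuum model of acetonitrile comes to 18.2 kcal/mol at B3LYP-D3(BJ)/ma-def2-SVP (with p functions on hydrogen), 20.6 kcal/mol at B3LYP-D3(BJ)/def2-TZVP, 24.8 kcal/mol at ωB97X-D/def2-TZVP and 24.4 kcal/mol at ωB97M-V/def2-TZVP.

Finally, we look at the two ends of the path. We note a -9.2 kcal/mol reaction energy in electronic energy between the minima at the two ends of the path at B3LYP-D3(BJ)/ma-def2-SVP (with p functions on hydrogen) in a conductor-like polarizable continuum model of acetonitrile. We also note a -3.1 kcal/mol reaction energy in electronic energy between the minima at the two ends of the path at ωB97M-V/def2-TZVP//B3LYP-D3(BJ)/ma-def2-SVP (with p functions on hydrogen) in a conductor-like polarizable continuum model of acetonitrile.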